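Look at the ring of atoms in which the bonds change, and let me write the step out for you: `CO[c:8]1[cH:1][cH:5]o[cH:9]1.c1cc(C[CH:4]=[O:3])co1>>CO[C:8]1=[CH:1][C@@H:5]2O[C@H:9]1[C@H:4](Cc1ccoc1)[O:3]2`.

Which atoms are they? At the saddle point the reacting atoms form a ring of six, namely C9, C8, C1, C5, O3 and C4, and the shape is endo. Now read the partners. In `CO[c:8]1[cH:1][cH:5]o[cH:9]1` the methoxy group stands on C8, and C5 and C9 are the two ring carbons bonded to the ring oxygen. In `[O:3]=[CH:4]Cc1ccoc1` C4 and O3 make up the aldehyde group, and C4 carries a methylene group joined to a second furan ring.

What has to change? Two bonds form: C9-C4 and C5-O3. C8-C1 rises to a double bond. C9-C8, C1-C5 and C4-O3 each drop to a single bond. In `CO[C:8]1=[CH:1][C@H:5]2[O:3][C@@H:4](Cc3ccoc3)[C@@H:9]1O2` C5 carries both O3 and the original ring oxygen, and C9 is bonded to C4. The step drawn here, read from left to right, is a hetero-Diels-Alder reaction of a diene with a heterodienophile.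

The saddle point and the minima on both sides were optimised at B3LYP-D3(BJ)/def2-SVP. The other two levels today, M06-2X/6-31G(d) and PBE0-D3(BJ)/def2-SVP, are single points on those geometries. So what is open for you? How high is the saddle point, and how far does that number differ from level to level? What happens to the reaction energy?

One convention before any energy: what follows is electronic energy at B3LYP-D3(BJ)/def2-SVP in the gas phase, with each barrier counted from the separated molecules, wherever nothing else is named. At the geometry's own level, the calculation finds a barrier of 14.3 kcal/mol above the separated molecules, in electronic energy at B3LYP-D3(BJ)/def2-SVP in the gas phase. The next single point on those optimised structures gives a barrier of 13.6 kcal/mol above the separated molecules, in electronic energy at M06-2X/6-31G(d)//B3LYP-D3(BJ)/def2-SVP in the gas phase. The remaining one yields a barrier of 10.9 kcal/mol above the separated molecules, in electronic energy at PBE0-D3(BJ)/def2-SVP//B3LYP-D3(BJ)/def2-SVP in the gas phase.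

Now the reaction energies. The geometry's own level arrives at a -1.8 kcal/mol reaction energy between the separate, relaxed molecules of the two sides, in electronic energy at B3LYP-D3(BJ)/def2-SVP in the gas phase. The next level brings a -9.2 kcal/mol reaction energy between the separate, relaxed molecules of the two sides, in electronic energy at M06-2X/6-31G(d)//B3LYP-D3(BJ)/def2-SVP in the gas phase. The remaining one returns a -9.5 kcal/mol reaction energy between the separate, relaxed molecules of the two sides, in electronic energy at PBE0-D3(BJ)/def2-SVP//B3LYP-D3(BJ)/def2-SVP in the gas phase.

How far apart do the barriers lie? Hold each single point against the geometry's own level, in the same order as before. Start with the next level: from B3LYP-D3(BJ)/def2-SVP to M06-2X/6-31G(d)//B3LYP-D3(BJ)/def2-SVP the barrier, counted from the separated molecules, moves by 0.7 kcal/mol: the two values count as about the same; both barriers are in electronic energy in the gas phase. For the remaining level, from B3LYP-D3(BJ)/def2-SVP to PBE0-D3(BJ)/def2-SVP//B3LYP-D3(BJ)/def2-SVP the barrier, counted from the separated molecules, falls by 3.4 kcal/mol; both barriers are in electronic energy in the gas phase.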